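Here is the step, `COC(OC)[C:9]#[N+:10][N-:4][C:1](C)=[C:5](C)[CH3:6]>>COC(OC)/[CH:9]=[N:10]/[N:4]=[C:1](/C)[C:5](C)=[CH2:6]`, and you begin with the bonds that have to be made and broken: H6-C9 forms, H6-C6 breaks. As drawn, from left to right, this step is a [1,6] shift of hydrogen from a methyl group, cis to the dipole on the far carbon of the vinyl group, to the nitrile carbon of an N-vinyl nitrile imine, giving an azine. This shift is one of two rival steps of this nitrile imine, and this calculation does not show it to beat the other, ring closure to a 4H-pyrazole. What do you have on the left? The reactant is the nitrile imine: C9 is triple-bonded to N10, N10 carries the positive charge, and N4 beside it carries the negative charge. C9 bears one other carbon, and that carbon holds two methoxy groups and a hydrogen. N4 is bonded to C1, C1 bears a methyl group, and C1 is double-bonded to C5. C5 bears two methyl groups, and one of them is C6, the carbon that holds H6. And what do you have on the right? The product is the azine, and it has no formal charges. C9 holds the former H6, and N10-C9 is a double bond where the reactant has a triple bond. C1-N4 rises to a double bond, C5-C1 drops to a single bond, and C6-C5 rises to a double bond. C6 is a methylene end with two hydrogens. Both levels are run on one set of geometries, from B3LYP-D3(BJ)/def2-SVP; the comparison is of electronic energies in the gas phase; a reaction energy is the difference between the reactant and the product, each at its lowest located minimum. This step's reaction energy reads -23.2 kcal/mol at B3LYP-D3(BJ)/def2-SVP and -23.9 kcal/mol at B3LYP-D3(BJ)/def2-TZVP; that is a shift of -0.7 kcal/mol. For this class (99 counted steps), shifts run from -1.9 kcal/mol to -0.7 kcal/mol in eight cases of ten, with a median of -1.4 kcal/mol; among those counted, this step lies at the upper end of that span. For a further step of this class, the reaction energy at B3LYP-D3(BJ)/def2-TZVP is estimated as the one at B3LYP-D3(BJ)/def2-SVP less 1.4 kcal/mol, allowing 0.7 kcal/mol, that span's farthest reach from its median; the margin is on the shift between the two levels alone, not on how accurate either level is. For this step the rule yields -23.2 kcal/mol less 1.4 kcal/mol, that is -24.6 kcal/mol, against -23.9 kcal/mol at B3LYP-D3(BJ)/def2-TZVP; the two values lie 0.7 kcal/mol apart, inside the margin; without the median shift the gap is the same, 0.7 kcal/mol.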